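How much does a barrier differ if I keep the geometries and only change the level of theory?

Start with the drawing, and take the two molecules in turn. In `O=[C:4]=[CH:1]F`, C1 carries a fluorine and a hydrogen. C4 is the central carbon of this ketene, double-bonded to C1 on one side and to its own oxygen on the other. In `COC(OC)[CH:6]=[O:9]`, C6 is an aldehyde carbon: it holds a hydrogen, it is double-bonded to O9, and next to it sits a carbon bearing two methoxy groups.

Now trace those atoms into the product, `COC(OC)[C@H:6]1[C@@H:1](F)[C:4](=O)[O:9]1`. Two bonds form, C1-C6 and C4-O9. C1-C4 drops to a single bond, and C6-O9 drops to a single bond. C1, C4, O9 and C6 now make up a four-membered ring, with the fluorine still on C1, the carbonyl oxygen still on C4 and the carbon with the two methoxy groups still on C6.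

The saddle point of this step and the minima on both sides were optimised at B3LYP-D3(BJ)/def2-SVP, the geometry's own level. Every other level in this answer is a single point on those geometries. That leaves three open questions. Which way does the barrier shift at each of the other levels, and by how much? How high is the barrier at each one? And what does each level give for the reaction energy?

Now to the energies: energies are given in electronic energy at B3LYP-D3(BJ)/def2-SVP in the gas phase, unless something else is named, and a barrier is counted from the separated molecules.

Take the shifts one at a time, and begin with a change of basis set alone: in electronic energy in the gas phase, the change from B3LYP-D3(BJ)/def2-SVP to B3LYP-D3(BJ)/def2-TZVP//B3LYP-D3(BJ)/def2-SVP raises the barrier, counted from the separated molecules, by 3.0 kcal/mol. Next, functional and basis set both change: in electronic energy in the gas phase, the change from B3LYP-D3(BJ)/def2-SVP to M06-2X/6-311+G(d,p)//B3LYP-D3(BJ)/def2-SVP raises the barrier, counted from the separated molecules, by 5.9 kcal/mol. The third case is another functional, on the basis set of the opening case: in electronic energy in the gas phase, the change from B3LYP-D3(BJ)/def2-SVP to PBE0-D3(BJ)/def2-TZVP//B3LYP-D3(BJ)/def2-SVP moves the barrier, counted from the separated molecules, by 0.4 kcal/mol, which counts as about the same. The last case keeps the basis set of the geometry's own level and replaces the functional: in electronic energy in the gas phase, the change from B3LYP-D3(BJ)/def2-SVP to ωB97X-D/def2-SVP//B3LYP-D3(BJ)/def2-SVP raises the barrier, counted from the separated molecules, by 4.1 kcal/mol.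

With the shifts in hand, here are the barriers themselves, in the same order of levels. With the saddle point and the minima on both sides kept as optimised at B3LYP-D3(BJ)/def2-SVP, the barrier in electronic energy above the separated molecules in the gas phase comes to 6.9 kcal/mol at B3LYP-D3(BJ)/def2-SVP, 9.8 kcal/mol at B3LYP-D3(BJ)/def2-TZVP, 12.8 kcal/mol at M06-2X/6-311+G(d,p), 7.2 kcal/mol at PBE0-D3(BJ)/def2-TZVP and 11.0 kcal/mol at ωB97X-D/def2-SVP.

Now the other end of the step, the separated molecules set against the ring product. The calculation starts from a -47.3 kcal/mol reaction energy in electronic energy between the separate, relaxed molecules of the two sides at B3LYP-D3(BJ)/def2-SVP in the gas phase. Next stands a -40.3 kcal/mol reaction energy in electronic energy between the separate, relaxed molecules of the two sides at B3LYP-D3(BJ)/def2-TZVP//B3LYP-D3(BJ)/def2-SVP in the gas phase. Then comes a -46.4 kcal/mol reaction energy in electronic energy between the separate, relaxed molecules of the two sides at M06-2X/6-311+G(d,p)//B3LYP-D3(BJ)/def2-SVP in the gas phase. After that you have a -50.1 kcal/mol reaction energy in electronic energy between the separate, relaxed molecules of the two sides at PBE0-D3(BJ)/def2-TZVP//B3LYP-D3(BJ)/def2-SVP in the gas phase. The series closes with a -52.7 kcal/mol reaction energy in electronic energy between the separate, relaxed molecules of the two sides at ωB97X-D/def2-SVP//B3LYP-D3(BJ)/def2-SVP in the gas phase.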